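Exam question: for the step `Clc1ccc([C@H:4]2[CH2:3][CH:1]=[N:8]2)cc1>>Clc1ccc(/[CH:4]=[N:8]\[CH:1]=[CH2:3])cc1`, what is the barrier, and on what does its number depend?

Answer: C3-C4 breaks. C1-N8 drops to a single bond, C3-C1 rises to a double bond, and N8-C4 rises to a double bond. No new pair of atoms becomes bonded, and every other change is a change of bond order. The reactant holds a four-membered ring of three carbons and one nitrogen. C4 carries the chlorophenyl group, C3 is the methylene of the ring, and C1 carries one hydrogen. In the product the ring is gone, and the chain runs from the chlorophenyl group through C4, N8 and C1 to C3. The step drawn here, read from left to right, is a four-electron ring opening of a 1-azetine.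

Four things are open. How high does the saddle point stand? From which point of the path is that height counted? How far does the number move when the same structures are taken to other levels? How far does it move when a continuum medium surrounds the molecule?

A barrier needs its convention before it means anything. Energies are given in electronic energy at ωB97M-V/def2-TZVP//B3LYP-D3(BJ)/def2-SVP in the gas phase, unless something else is named, and a barrier is counted from the reactant at its lowest located minimum. On that basis, the ring opening has to pass a barrier in electronic energy above the reactant at its lowest located minimum at ωB97M-V/def2-TZVP//B3LYP-D3(BJ)/def2-SVP in the gas phase that comes to 39.2 kcal/mol.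

This is a step of one molecule, so the starting point is a minimum of that molecule. The minimum at the reactant end of the path is a starting point of its own. Counted from it, the calculation arrives at a barrier in electronic energy above the minimum at the reactant end of the path at ωB97M-V/def2-TZVP//B3LYP-D3(BJ)/def2-SVP in the gas phase that comes to 39.2 kcal/mol.

Now the level of theory. Five levels are set side by side on one set of structures. With the saddle point and the minima on both sides kept as optimised at B3LYP-D3(BJ)/def2-SVP, the barrier in electronic energy above the reactant at its lowest located minimum in the gas phase comes to 34.5 kcal/mol at B3LYP-D3(BJ)/def2-SVP, 38.2 kcal/mol at PBE0-D3(BJ)/def2-SVP, 40.2 kcal/mol at ωB97X-D/6-311+G(d,p), 41.1 kcal/mol at ωB97X-D/def2-SVP and 39.2 kcal/mol at ωB97M-V/def2-TZVP. Three comparisons run against the level that produced the geometry. In the first comparison, in electronic energy in the gas phase, the change from B3LYP-D3(BJ)/def2-SVP to PBE0-D3(BJ)/def2-SVP//B3LYP-D3(BJ)/def2-SVP raises the barrier, counted from the reactant at its lowest located minimum, by 3.7 kcal/mol. In the second, in electronic energy in the gas phase, the change from B3LYP-D3(BJ)/def2-SVP to ωB97X-D/6-311+G(d,p)//B3LYP-D3(BJ)/def2-SVP raises the barrier, counted from the reactant at its lowest located minimum, by 5.7 kcal/mol. In the third, in electronic energy in the gas phase, the change from B3LYP-D3(BJ)/def2-SVP to ωB97X-D/def2-SVP//B3LYP-D3(BJ)/def2-SVP raises the barrier, counted from the reactant at its lowest located minimum, by 6.6 kcal/mol.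

The medium comes last. Two solvents enter, each through two continuum models, and all four comparisons use the geometry's own level. With the first solvent and its first model, going from the gas phase to a conductor-like polarizable continuum model of acetonitrile at B3LYP-D3(BJ)/def2-SVP, in electronic energy, moves the barrier, counted from the reactant at its lowest located minimum, by 0.1 kcal/mol, which counts as about the same. With the second model of that solvent, going from the gas phase to the SMD (solvation model based on density) continuum model of acetonitrile at B3LYP-D3(BJ)/def2-SVP, in electronic energy, raises the barrier, counted from the reactant at its lowest located minimum, by 1.1 kcal/mol. With the other solvent and its first model, going from the gas phase to a conductor-like polarizable continuum model of toluene at B3LYP-D3(BJ)/def2-SVP, in electronic energy, moves the barrier, counted from the reactant at its lowest located minimum, by 0.0 kcal/mol, which counts as about the same. With its second model, going from the gas phase to the SMD (solvation model based on density) continuum model of toluene at B3LYP-D3(BJ)/def2-SVP, in electronic energy, raises the barrier, counted from the reactant at its lowest located minimum, by 1.1 kcal/mol.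

There remains the place where the step leads, the open chain with its two double bonds. The step has a -1.6 kcal/mol reaction energy in electronic energy between the minima at the two ends of the path at ωB97M-V/def2-TZVP//B3LYP-D3(BJ)/def2-SVP in the gas phase. It also has a -7.6 kcal/mol reaction energy in electronic energy between the minima at the two ends of the path at B3LYP-D3(BJ)/def2-SVP in the gas phase.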